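`CC(C)(C)[NH2+:7][BH3-:5].C[C:1](C(F)(F)F)=[O:3]>>CC(C)(C)[NH:7][BH2:5].C[C@@H:1](C(F)(F)F)[OH:3]`

`c1ccc([NH2+:7][BH3-:5])cc1.C[C:1](C(F)(F)F)=[O:3]>>c1ccc([NH:7][BH2:5])cc1.C[C@H:1](C(F)(F)F)[OH:3]`

Taken from left to right as drawn, the one reaction is a transfer of two hydrogens from an amine borane to a carbonyl group and so is the other.

On the left-hand side, the single change between the tert-butyl member and the phenyl member is the group on N7: a tert-butyl group in the one, a phenyl ring in the other. Each left-hand side holds two molecules. One is the amine borane, in which N7 is bonded to B5 and carries H7 and a positive formal charge, while B5 carries H5 and a negative formal charge. The other is a ketone, with a methyl group and a trifluoromethyl group on the carbonyl carbon C1 and a double bond from C1 to O3. Each right-hand side also holds two molecules. One is an aminoborane, in which N7 and B5 bear no formal charge. The other is an alcohol, with the former H5 on C1 and the former H7 on O3. Two bonds are new, H7-O3 and H5-C1. Two bonds are gone, H7-N7 and B5-H5. C1-O3 drops to a single bond. The varied group is bonded directly to N7 on both sides, in the amine borane on the left and in the aminoborane on the right, and N7 is itself an atom whose bond to H7 breaks. B5, whose bond to H5 breaks, is the neighbour of N7. C1 and O3 stand in the other molecule, which carries the varied group on neither side.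

At neither level is a structure relaxed again: reactants and products stand as optimised at B3LYP-D3(BJ)/def2-SVP; only the level changes; the reaction energies stay electronic and in the gas phase; both reaction energies are defined alike: the difference between the separate, relaxed molecules of the two sides, with the left-hand side subtracted; lower means more negative or less positive, and a lower member is named only where the two differ by more than 1.0 kcal/mol.

At B3LYP/def2-SVP the tert-butyl member shows a reaction energy of -25.8 kcal/mol, the phenyl member one of -31.9 kcal/mol, so that the phenyl member lies 6.1 kcal/mol lower.

At B3LYP-D3(BJ)/def2-SVP the reaction energy of the tert-butyl member is -25.0 kcal/mol and that of the phenyl member -31.2 kcal/mol; the two differ by 6.2 kcal/mol, with the phenyl member the lower.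

Subtracting the tert-butyl member's reaction energy from the phenyl member's gives the energy of a formal exchange: the phenyl member's reaction forwards, the tert-butyl member's backwards.

From B3LYP/def2-SVP to B3LYP-D3(BJ)/def2-SVP, +0.8 kcal/mol is the shift of the tert-butyl member's reaction energy and +0.7 kcal/mol that of the phenyl member's: the difference goes from -6.1 kcal/mol to -6.2 kcal/mol, a change of 0.1 kcal/mol.

For 271 pairs from 249 reactions of the class, this change of level shifts a reaction energy by 0.5 kcal/mol and the difference within a pair by 0.3 kcal/mol, median sizes; in eight pairs out of ten the difference changes by at most 0.6 kcal/mol; a lower member can be named at B3LYP/def2-SVP in 202 pairs: at B3LYP-D3(BJ)/def2-SVP the same member is lower in 187, the other in none, and the call is too close in 15; this pair was itself counted.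

For one more pair from the class, no correction is applied: the difference at B3LYP/def2-SVP is taken over at B3LYP-D3(BJ)/def2-SVP, and eight times out of ten that misses by 0.6 kcal/mol or less; of the 202 ranked pairs the ranking survives in 187; for a single reaction energy the median shift is 0.5 kcal/mol, above the difference's 0.3 kcal/mol yet under two times that; the 0.6 kcal/mol reflects how the differences scatter, not how accurate either level is.

Held against that rule, this pair's difference changes by 0.1 kcal/mol, within the rule's 0.6 kcal/mol; at B3LYP/def2-SVP as at B3LYP-D3(BJ)/def2-SVP, the lower reaction energy belongs to the phenyl member.

How often such an estimate holds was counted on some computed cases of the class; for further cases it may hold less often.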